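What happens at the reacting atoms in `FC(F)(F)c1cccc([CH2:1][C:4][Cl:6])c1>>FC(F)(F)c1cccc(/[CH:1]=[CH:4]\[Cl:6])c1`, and how does this step stand in its class? On the reactant side, C1 carries the aryl ring, H1 and one further hydrogen, and C4 next to it carries Cl6 as its one substituent. The ring bears a trifluoromethyl group meta to C1. As drawn, from left to right, this step is a 1,2-shift of hydrogen in a singlet carbene. The reactant `FC(F)(F)c1cccc([CH2:1][C:4][Cl:6])c1` is a carbene at C4, a carbon with two bonds, one to C1 and one to Cl6. The product `FC(F)(F)c1cccc(/[CH:1]=[CH:4]\[Cl:6])c1` is an alkene whose two doubly bonded carbons are C1 and C4. H1-C4 is the new bond on the product side, and H1-C1 breaks: H1 passes from C1 to C4. C1-C4 rises to a double bond. In the product, C1 has one hydrogen beside the aryl ring, and C4 has the former H1 beside Cl6. The drawing sets the aryl ring and Cl6 cis across the double bond. No atom carries a formal charge on either side. The energies are electronic, in the gas phase; the two levels differ in how the energy is computed, not in the structures: the geometries are those of B3LYP-D3(BJ)/def2-SVP; each reaction energy is taken between the reactant and the product, each at its lowest located minimum. This step's reaction energy is -62.1 kcal/mol at M06-2X/def2-TZVP and -59.1 kcal/mol at ωB97M-V/def2-TZVP; the shift is +3.0 kcal/mol. In this class, with 117 steps counted, the shift has its median at +2.5 kcal/mol; +1.8 kcal/mol to +3.1 kcal/mol holds eight of ten; this step is among those counted and lies inside that span. Given a further step of the class, the estimate of the reaction energy at ωB97M-V/def2-TZVP is the value at M06-2X/def2-TZVP plus 2.5 kcal/mol; 0.7 kcal/mol is the margin, as far as that span reaches from the median; that margin is on the change of level alone. This step by the rule: -62.1 kcal/mol plus 2.5 kcal/mol comes to -59.6 kcal/mol, against -59.1 kcal/mol at ωB97M-V/def2-TZVP; the two values lie 0.5 kcal/mol apart, inside the margin.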